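`CC(C)(C)OC(=O)[CH:6]=[N+:9]=[N-:5].c1coc([C:1]#[CH:2])n1`

What does exchanging the tert-butoxycarbonyl group on C6 for a phenylsulfonyl group do to the barrier and the transition state of this addition of a diazo compound to an alkyne?

The tert-butoxycarbonyl member runs as `CC(C)(C)OC(=O)[CH:6]=[N+:9]=[N-:5].c1coc([C:1]#[CH:2])n1>>CC(C)(C)OC(=O)[C@H:6]1[N:9]=[N:5][C:1](c2ncco2)=[CH:2]1`. The phenylsulfonyl member has `O=S(=O)(c1ccccc1)[CH:6]=[N+:9]=[N-:5]` as its diazo partner and meets the same alkyne, `c1coc([C:1]#[CH:2])n1`. In each diazo partner, C6 carries one hydrogen and the varied group, and N9 stands between C6 and N5. In the alkyne, C1 carries the oxazole ring and C2 carries a hydrogen. The varied group therefore sits directly on an atom that gains a bond. The new bonds are C6-C2 and N5-C1, and the product holds a ring of five atoms, in which C6-N9 drops to a single bond and C1-C2 drops from a triple to a double bond.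

The forecaster reasoned that both groups would draw electrons away from C6. It expected the ester group to do this by conjugation, with the negative character of a planar C6 shared with the carbonyl oxygen. The forecaster reasoned that much of this conjugation would be forfeited as C6 began to pyramidalise on its way to the saddle point. The forecaster argued that the sulfonyl group would act largely through inductive and polarisation effects, and that these would depend less on planarity. It argued that the sulfur centre could accommodate developing partial charge at C6 in any geometry. The forecaster expected the phenylsulfonyl member to have the lower barrier, and it expected a definite gap between the two members.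

The level is ωB97M-V/def2-TZVP//B3LYP-D3(BJ)/def2-SVP in the gas phase, the energies are given in electronic energy and a barrier is counted from the separated molecules, unless something else is named. The blind forecast that the phenylsulfonyl member would have the lower barrier holds: the barrier in electronic energy above the separated molecules at ωB97M-V/def2-TZVP//B3LYP-D3(BJ)/def2-SVP in the gas phase for the tert-butoxycarbonyl member, 17.1 kcal/mol, is higher than that for the phenylsulfonyl member, 15.3 kcal/mol. On the size of the gap, the blind forecast of 1.5 kcal/mol for the gap by which the phenylsulfonyl member would lie below the other, both barriers taken in electronic energy above the separated molecules at ωB97M-V/def2-TZVP//B3LYP-D3(BJ)/def2-SVP in the gas phase, came out 0.3 kcal/mol too small, which counts as a hit. In the calculation, the barrier in electronic energy above the separated molecules at ωB97M-V/def2-TZVP//B3LYP-D3(BJ)/def2-SVP in the gas phase of the phenylsulfonyl member lies 1.8 kcal/mol below that of the tert-butoxycarbonyl member.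

Next come the saddle points, one bond at a time. The varied group stands on C6. The bond to ask about now is C6-C2, which joins that atom to the alkyne. C6-C2 at the transition state of the phenylsulfonyl member, 2.14 Å, is longer than that bond at the transition state of the tert-butoxycarbonyl member, 2.09 Å. The other new bond is N5-C1, which joins the end nitrogen to the carbon bearing the oxazole ring. N5-C1 at the transition state of the phenylsulfonyl member, 2.51 Å, is longer than that bond at the transition state of the tert-butoxycarbonyl member, 2.40 Å.

Bond orders are Wiberg bond orders in the IAO basis, at B3LYP-D3(BJ)/def2-SVP. At the transition state of the tert-butoxycarbonyl member, C6-C2 is further along than N5-C1, and at the transition state of the phenylsulfonyl member, C6-C2 is further along than N5-C1. The transition state is early in both members, and the two members are about the same in the mean share of their change in bond order that the two forming bonds have made and the synchronicity, all at the transition state.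

The step ends in the two products, `CC(C)(C)OC(=O)[C@@H]1C=C(c2ncco2)N=N1` and `O=S(=O)(c1ccccc1)[C@H]1C=C(c2ncco2)N=N1`. For this end of the path, the reaction energy in electronic energy between the separate, relaxed molecules of the two sides at ωB97M-V/def2-TZVP//B3LYP-D3(BJ)/def2-SVP in the gas phase for the tert-butoxycarbonyl member, -50.9 kcal/mol, is higher than that for the phenylsulfonyl member, -58.4 kcal/mol.

Does the N5-C1 distance at the transition state go along with the barrier in this pair?

In this pair the lower barrier in electronic energy above the separated molecules at ωB97M-V/def2-TZVP//B3LYP-D3(BJ)/def2-SVP in the gas phase goes with the longer N5-C1 distance at the transition state.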